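The bonds to be made and broken are read off the labelled reaction `C[C@H:8]1[O:6][C:3](=O)[CH2:2][CH:5]=[C:7]1c1ccoc1>>C/[CH:8]=[C:7](\c1ccoc1)[CH:5]=[CH2:2].O=[C:3]=[O:6]`. As drawn, from left to right, this step is a retro-hetero-Diels-Alder loss of carbon dioxide from a 3,6-dihydro-2-pyranone to a diene. Two bonds break, C2-C3 and C8-O6, and both belong to the ring of the reactant. That ring has six members: C8, O6, C3, C2, C5 and C7 around the ring. C3 is the carbonyl carbon of a cyclic ester; it carries its exocyclic oxygen and is bonded to the ring oxygen O6 and to C2. C2 is a methylene group standing between C3 and the alkene carbon C5. C5 bears one hydrogen and is joined by the ring double bond to C7. C7 carries a furan ring, attached through a beta carbon of the furan, and is also bonded to C8. C8 is the stereocentre of the reactant and bears a methyl group and a hydrogen besides O6 and C7. No two atoms that are apart in the reactant become bonded. The loss of the two ring bonds splits the ring into a chain of four carbons, C2, C5, C7 and C8, and a fragment made of C3 with its two oxygens. O6-C3 rises to a double bond, and that fragment leaves as carbon dioxide. C2-C5 and C7-C8 each rise to a double bond, and C5-C7 drops to a single bond. The new diene ends in a methylene group at C2, and across its C7-C8 double bond the methyl group on C8 stands cis to the furan ring. The geometries come from B3LYP-D3(BJ)/def2-SVP; the barriers, electronic energies in the gas phase, count from the reactant at its lowest located minimum. Between B3LYP-D3(BJ)/def2-SVP and B3LYP-D3(BJ)/def2-TZVP this step's barrier moves by -3.2 kcal/mol: from 38.4 kcal/mol to 35.2 kcal/mol. Over 476 steps of the class, computed alike, that change has a median of -2.9 kcal/mol; its middle eight tenths run from -3.5 kcal/mol to -2.3 kcal/mol: this step lies inside that span. The barrier at B3LYP-D3(BJ)/def2-SVP with the class's median added came within 0.6 kcal/mol of the barrier at B3LYP-D3(BJ)/def2-TZVP in eight of ten or more of these steps: allow for as much on a next step of the class. Tried on this step: 35.5 kcal/mol expected, 35.2 kcal/mol found at B3LYP-D3(BJ)/def2-TZVP: off by 0.3 kcal/mol, inside the allowance.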